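`FC(F)(F)[C:9]([CH:5]=[C:7]=[O:1])=[O:8].C[C:2]#[CH:10]>>C[c:2]1[o:8][c:9](C(F)(F)F)[cH:5][c:7](=[O:1])[cH:10]1`

`FC(F)(F)[C:9]([CH:5]=[C:7]=[O:1])=[O:8].Cl[C:2]#[CH:10]>>FC(F)(F)[c:9]1[cH:5][c:7](=[O:1])[cH:10][c:2](Cl)[o:8]1`

Taken from left to right as drawn, the one reaction is a [4+2] cycloaddition of an alpha-oxoketene with an alkyne to a 4H-pyran-4-one and so is the other.

In the methyl member and the chloro member alike, the left-hand side holds the same alpha-oxoketene. Its ketone carbon C9 carries O8 and a trifluoromethyl group and is joined through C5 to the ketene carbon C7, which carries O1. Beside it stands an alkyne with C2 triply bonded to C10, and C10 bears a hydrogen. The right-hand side of each member is one molecule: a six-membered ring with one oxygen in it and a carbonyl group opposite that oxygen. Two bonds are new there and they tie the two starting molecules into the ring: O8-C2 forms, and C7-C10 forms. No pair of bonded atoms comes apart. O8-C9 drops to a single bond, and so does C5-C7, while C9-C5 rises to a double bond. C2-C10, a triple bond on the left-hand side, is a double bond on the right-hand side. The one group that is changed sits on C2: a methyl group in the methyl member, a chlorine atom in the chloro member. On the left-hand side it stands on the alkyne carbon that has no hydrogen; on the right-hand side it stands on the ring carbon between O8 and C10. On both sides it is bonded directly to an atom whose bonds change.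

Neither the kind of energy nor the medium changes: each number is an electronic reaction energy in the gas phase; at neither level is a structure relaxed again: reactants and products stand as optimised at B3LYP-D3(BJ)/def2-SVP; right-hand side less left-hand side, taken between the separate, relaxed molecules of the two sides: that is either member's reaction energy; which member has the lower, that is the more negative, reaction energy is said only for differences above 1.0 kcal/mol.

Taken at B3LYP-D3(BJ)/def2-SVP, the reaction energy is -64.0 kcal/mol in the methyl member's case and -66.7 kcal/mol in the chloro member's; the chloro member's reaction energy is the lower of the two, by 2.7 kcal/mol.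

At B3LYP-D3(BJ)/def2-TZVP, -56.7 kcal/mol is computed as the reaction energy of the methyl member, -59.5 kcal/mol as that of the chloro member; the difference comes to 2.8 kcal/mol, and the lower value belongs to the chloro member.

On paper, the chloro member's reaction forwards and the methyl member's backwards add up to an exchange, whose energy is the chloro member's reaction energy less the methyl member's.

The methyl member's reaction energy shifts by +7.3 kcal/mol between B3LYP-D3(BJ)/def2-SVP and B3LYP-D3(BJ)/def2-TZVP; the chloro member's shifts by +7.2 kcal/mol: the difference goes from -2.7 kcal/mol to -2.8 kcal/mol, a change of 0.1 kcal/mol.

For 333 pairs from 229 reactions of the class, by size, reaction energies shift by 7.8 kcal/mol in the median and differences change by 0.3 kcal/mol; eight in ten differences change by no more than 0.7 kcal/mol; a lower member is named at B3LYP-D3(BJ)/def2-SVP in 217 pairs; at B3LYP-D3(BJ)/def2-TZVP that member stays lower in 210, gives way in none, and the call is too close in 7; this pair is part of that count.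

For one more pair from the class, the difference at B3LYP-D3(BJ)/def2-TZVP can be put equal to the one at B3LYP-D3(BJ)/def2-SVP, a rule that is off by 0.7 kcal/mol or less eight times out of ten; the lower member stays the lower in 210 of 217 pairs that can be ranked; single reaction energies are shifted at least twice as much, 7.8 kcal/mol against 0.3 kcal/mol in the median; whether either level is right in itself, these counts do not say.

This pair: a change of 0.1 kcal/mol in the difference, within the 0.7 kcal/mol that covers eight pairs in ten; at B3LYP-D3(BJ)/def2-SVP as at B3LYP-D3(BJ)/def2-TZVP, the lower reaction energy belongs to the chloro member.

How often such an estimate holds was counted on some computed cases of the class; for further cases it may hold less often.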